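`C[OH:2].[H]/N=[CH:8]\[CH:3]=N\[H]`

A methyl group and H2 sit on O2 of methanol, and the partner is a chain of two carbons, C8 and C3, each bearing one hydrogen and a doubly bonded nitrogen that carries its own hydrogen: `C[OH:2].[H]/N=[CH:8]\[CH:3]=N\[H]>>[H]/N=[CH:3]/[O:2]C.N=[CH2:8]`. The steps classed with this one are steps that start from two molecules, taken from a public data set and computed anew; they share one pattern of bonds with it: a carbon-hydrogen bond forms, a carbon-oxygen bond forms, a carbon-carbon bond breaks and a hydrogen-oxygen bond breaks. For the class it counts which bonds change and which of them share an atom, nothing else in the molecules; no member has more than 10 non-hydrogen atoms.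

What are the two molecules? One is methanol, an alcohol whose hydroxyl hydrogen is H2. The other is the diimine of glyoxal, with its two imine carbons, C8 and C3, bonded directly to one another. Neither molecule has a ring or a formal charge as drawn.

Which bonds change, and between which atoms? Two bonds break: O2-H2 and C8-C3. Two bonds form: H2-C8 and O2-C3. H2 leaves the oxygen for C8, and O2 attaches to C3, the other carbon of the bond that is lost.

Which atoms take part at the saddle point? O2, H2, C8 and C3 form a ring of four atoms there.

What is new in the products? C3 now bears O2 in place of C8, and its methoxy group makes this product methyl formimidate. C8 now bears the former H2 in place of C3, with two hydrogens on that carbon, and this product is methanimine.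

Electronic energies in the gas phase, barriers from the separated molecules; both levels on geometries from B3LYP-D3(BJ)/def2-SVP. From B3LYP-D3(BJ)/def2-SVP to ωB97M-V/def2-TZVP this step's barrier goes from 72.1 kcal/mol to 78.7 kcal/mol: by +6.6 kcal/mol. That move has a median of +8.8 kcal/mol in its class (69 steps computed alike) and runs from +6.8 kcal/mol to +10.3 kcal/mol in eight of ten: this step lies under the lower end of that span. What carries over to a next step computed alike is the barrier at B3LYP-D3(BJ)/def2-SVP plus the class's median, with an allowance of 2.0 kcal/mol, as an estimate of the barrier at ωB97M-V/def2-TZVP: of the steps counted, eight of ten or more bear that out. Taken as it is, this step's barrier at B3LYP-D3(BJ)/def2-SVP misses the one at ωB97M-V/def2-TZVP by 6.6 kcal/mol; with the median added the sum reads 80.9 kcal/mol and misses by 2.2 kcal/mol: outside the allowance. This step belongs to the 69 steps counted.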